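The bonds to be made and broken in this step are read from the labelled reaction `CC(=O)[N-:7]/[N+:4](C)=[N:5]/C.C[CH:1]=[CH2:2]>>CC(=O)[N:7]1[N:4](C)[N:5](C)[C@H:1](C)[CH2:2]1`. The step drawn here, read from left to right, is a 1,3-dipolar cycloaddition of an azimine to an alkene. The azimine is an open chain of three nitrogens, N7, N4 and N5. N7 carries the acetyl group and the formal negative charge; N4, the middle atom, carries a methyl group and the formal positive charge; N5, joined to N4 by a double bond, carries a methyl group. The alkene is propene: C1 bears a methyl group and a hydrogen, C2 is the methylene end, and the two carbons are joined by a double bond. Two bonds have to be made. N5-C1 forms between the methylated end of the chain and the substituted alkene carbon. N7-C2 forms between the acylated end of the chain and the methylene end. N5-N4 drops to a single bond. C1-C2 drops to a single bond. No bond in the drawing breaks outright. The product is a neutral five-membered ring of N7, N4, N5, C1 and C2, and C1 is drawn as a stereocentre. The level is B3LYP-D3(BJ)/def2-SVP throughout, and the kind of energy is electronic; a solvent model enters by single points alone, on the geometries optimised in the gas phase; each barrier stands above the separated molecules. The path computed for this step runs through the endo saddle point. The barrier of this step is 11.1 kcal/mol in a conductor-like polarizable continuum model of acetonitrile, 10.5 kcal/mol in the SMD (solvation model based on density) continuum model of acetonitrile; that makes a shift of -0.6 kcal/mol. In the class as counted, 224 steps, eight of ten shifts lie from -1.2 kcal/mol to -0.3 kcal/mol, around a median of -0.7 kcal/mol; this step, itself counted, lies within that span. If a further step of this class is in question, its barrier in the conductor-like model of acetonitrile less 0.7 kcal/mol stands for the one in the SMD model of acetonitrile; the margin that goes with the estimate is 0.5 kcal/mol (so far does the span reach from its median); that margin is on the change of model alone; at 0.5 kcal/mol the margin is over half of the median's 0.7 kcal/mol: the rule says which way the barrier shifts rather than how far. This step's barrier by the rule is 11.1 kcal/mol less 0.7 kcal/mol, which is 10.4 kcal/mol, and the calculation in the SMD model of acetonitrile has 10.5 kcal/mol, so that 0.1 kcal/mol lies between the two, inside the margin; had nothing been taken off, 0.6 kcal/mol would lie between the two. On the same geometries the more reliable ωB97M-V/def2-TZVP puts this step's gas-phase barrier 7.6 kcal/mol higher than B3LYP-D3(BJ)/def2-SVP does.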